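As drawn, `C=C[C:7]#[N+:5][O-:9]` has a vinyl group on C7, and C7 is joined by a triple bond to N5, which carries a formal positive charge. N5 holds O9, which carries a formal negative charge, and neither of these two atoms bears any further group. The vinyl group places a carbon-carbon double bond directly next to C7. Its partner `C/[N:2]=[CH:3]/CC(F)F` has a double bond between N2 and C3, with a methyl group on N2. C3 bears one hydrogen and a chain of two carbons: a methylene group joined directly to C3, then a carbon that holds two fluorine atoms and one hydrogen. Neither fluorine atom sits on C3 or on the carbon next to it. The product as drawn is `C=C[C:7]1=[N:5][O:9][C@H:3](CC(F)F)[N:2]1C`, in which the vinyl group stays on C7, the methyl group stays on N2, and the fluorinated chain and the hydrogen stay on C3, now drawn as a stereocentre.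

The step drawn here, read from left to right, is a 1,3-dipolar cycloaddition of a nitrile oxide to an imine.

Two bonds form in this step, C7-N2 and O9-C3. Each of them joins one end of the unit C7, N5, O9 to one end of the unit N2, C3. No bond is drawn as breaking. N2-C3 drops to a single bond. C7-N5, a triple bond on the left of the drawing, stands as a double bond on the right. N5-O9 is drawn as a single bond on both sides, and the formal charges on N5 and O9 are absent from the product as drawn. The vinyl double bond is drawn unchanged, as are the methyl group and the fluorinated chain. Read around the five-membered ring of the product, the atoms run C7, N5, O9, C3, N2 and back to C7. The drawing settles the connectivity alone; it leaves open how far each new bond has come at the saddle point. At the saddle point the reacting atoms C7, N5, O9, C3 and N2 form a ring of five atoms.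

How far a bond has come means the share that it has made of its change in Wiberg bond order between the path's two ends; energies are electronic, at B3LYP-D3(BJ)/def2-SVP, in the gas phase, counted from the complex of the two partners. 12.8 kcal/mol is the barrier, -29.9 kcal/mol the reaction energy. The saddle point in numbers: C7-N2 2.02 Å (bond order 0.33) and O9-C3 2.53 Å (bond order 0.14). At the saddle point the two forming bonds have come 23% of their way on the mean; its class, 43 steps computed alike, has a median of 24%, with eight of ten from 20% to 27%: this step lies inside that span. Halved at the median of their reaction energies, -33.2 kcal/mol, these steps show a median of 23% at the saddle points of the more downhill half and of 25% in the other half: in this class the bonds have come less far at the saddle points of the more downhill steps; this step is of the less downhill half. Taken class by class, 159 classes computed alike: the classes' saddle points lie at a median of 26% in the third with the most downhill median reaction energies (-108.0 kcal/mol to -34.6 kcal/mol), 39% in the middle third, 51% in the third at the uphill end (-9.5 kcal/mol to +38.3 kcal/mol); this step's class, at -33.2 kcal/mol, belongs to the middle third; for related steps textbooks know this direction, the more downhill the earlier the saddle point, as the Hammond postulate. Eight of ten or more of the steps of this step's class keep within 4 points of its median; allow for as much on a next step of the class; less far the more downhill that next step is. B3LYP-D3(BJ)/def2-SVP puts this step's reaction energy too high: on the same geometries ωB97M-V/def2-TZVP gives -38.4 kcal/mol. At ωB97M-V/def2-TZVP the median reaction energy for this step's class would be about -41 kcal/mol in place of -33.2 kcal/mol.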